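The first thing a forecaster would ask of `Cl/[CH:9]=[CH:4]/[CH:2]=[CH2:1].c1cc(C[CH:3]=[O:8])ccn1>>Cl[C@H:9]1[CH:4]=[CH:2][CH2:1][O:8][C@@H:3]1Cc1ccncc1` is how willing a plain aldehyde should be to react at all. The step drawn here, read from left to right, is a hetero-Diels-Alder reaction of a diene with a heterodienophile. Partner A is `[CH2:1]=[CH:2]/[CH:4]=[CH:9]/Cl`, which bears C1, C2, C4 and C9, and partner B is `[O:8]=[CH:3]Cc1ccncc1`, which bears C3 and O8.

C3 is the carbonyl carbon of the aldehyde and carries the pyridylmethyl group. C9 carries the chlorine at one end of the diene, and C1 is the methylene end at the other. As drawn, C9-C3 forms and C1-O8 forms, and a six-membered ring closes. C4-C2 rises to a double bond, while C9-C4 drops to a single bond, as do C2-C1 and C3-O8.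

The forecaster reasoned that an aldehyde would be a poor dienophile toward this diene. It thought that nothing in the drawing would assist the step, with no acid at O8 and no strong donor on the diene. The forecaster judged that the chlorine on C9 would add electron density there only to a slight degree. The pyridylmethyl group was thought to be a spectator. The forecaster concluded that a thermal step of this kind would face a hard climb.

It reasoned that C3 would be the electrophilic end of the carbonyl group and that C9 would act as the nucleophilic partner. It expected C9-C3 to be the more developed of the two new bonds at the transition state. The forecaster argued that O8 would bond to C1 only reluctantly, and it expected C1-O8 to stay clearly the longer. The forecaster pictured a lengthened carbonyl group and a partly flattened diene. It concluded that the transition state would lie roughly midway along the path and so be central.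

The setting, unless another is named: electronic energy, ωB97M-V/def2-TZVP//B3LYP-D3(BJ)/def2-SVP, the gas phase, with a barrier measured from the separated molecules. A first figure for the climb is a barrier of 16.9 kcal/mol at B3LYP-D3(BJ)/def2-SVP in the gas phase, in electronic energy, above the separated molecules. Split into its parts, the 27.2 kcal/mol of electronic energy to distort partner A, the 13.3 kcal/mol of electronic energy to distort partner B and the electronic interaction energy of -23.6 kcal/mol between them add up to the barrier of 16.9 kcal/mol in electronic energy above the separated molecules at B3LYP-D3(BJ)/def2-SVP in the gas phase. The electronic distortion energy of partner B at B3LYP-D3(BJ)/def2-SVP in the gas phase, 13.3 kcal/mol, is smaller than that of partner A, 27.2 kcal/mol. Between the frontier orbitals of the separate molecules, the gap from the HOMO of partner A to the LUMO of partner B at B3LYP-D3(BJ)/def2-SVP, 5.4 eV, is smaller than the gap from the HOMO of partner B to the LUMO of partner A at B3LYP-D3(BJ)/def2-SVP, 5.7 eV. The barrier under discussion here is a barrier of 23.6 kcal/mol at ωB97M-V/def2-TZVP//B3LYP-D3(BJ)/def2-SVP in the gas phase, in electronic energy, above the separated molecules. The blind forecast of 28.0 kcal/mol for the barrier in electronic energy above the separated molecules at ωB97M-V/def2-TZVP//B3LYP-D3(BJ)/def2-SVP in the gas phase proved 4.4 kcal/mol too high. Across the whole step the calculation finds a reaction energy of -30.7 kcal/mol at ωB97M-V/def2-TZVP//B3LYP-D3(BJ)/def2-SVP in the gas phase, in electronic energy, between the separate, relaxed molecules of the two sides.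

The path in question is the exo one, with a ring of six reacting atoms at the transition state. The path runs in one stage. The optimised structure has C9-C3 measuring 2.09 Å at the transition state. On this carbon-carbon distance, the forecast of 2.05 Å for C9-C3 proved 0.04 Å too short, which counts as a hit. The carbon-oxygen contact appears with C1-O8 measuring 1.99 Å. The forecast of 2.30 Å for C1-O8 proved 0.31 Å too long. For comparison, the closed ring has C9-C3 measuring 1.54 Å at the product end of the path and C1-O8 measuring 1.41 Å.

How far have the bonds come at this point? By bond order is meant the Wiberg bond order in the IAO basis, by charge the IAO charge, at B3LYP-D3(BJ)/def2-SVP. The bond order of C1-O8 at the transition state, 0.37, is smaller than that of C9-C3, 0.44. Partner A shows a bond order of 1.43 for C4-C2 at the transition state, a bond order of 1.39 for C9-C4 and a bond order of 1.45 for C2-C1. Partner B shows a bond order of 1.44 for C3-O8. Between the two molecules, partner A has given up 0.18 e of charge at the transition state and partner B has taken up 0.18 e of charge at the transition state. In terms of progress, C9-C3 has made 45% of its change in bond order at the transition state, and C1-O8 has made 39% of its change in bond order. The two forming bonds have made 42% of their change in bond order on average, and the calculation gives a synchronicity of 0.92 at the transition state. There remains the position of this saddle point on the path. The blind forecast that the transition state would be central holds: this is a central transition state.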